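`C[C:7]1=[CH:2][C@H:8]2[C:6](=O)[O:10][C@@H:5]1[CH:11]=[C:3]2C1CC1>>C[c:7]1[cH:2][cH:8][c:3](C2CC2)[cH:11][cH:5]1.O=[C:6]=[O:10]`

`C[C:7]1=[CH:2][C@H:8]2[C:6](=O)[O:10][C@@H:5]1[CH:11]=[C:3]2C(F)(F)F>>C[c:7]1[cH:2][cH:8][c:3](C(F)(F)F)[cH:11][cH:5]1.O=[C:6]=[O:10]`

Taken from left to right as drawn, the one reaction is a retro-Diels-Alder loss of carbon dioxide from the bicyclic adduct of a 2-pyrone and an alkyne and so is the other.

The cyclopropyl member and the trifluoromethyl member share everything in the drawing except one group. On the left of each stands one bicyclic molecule: a six-membered carbon ring with two double bonds, bridged across by an ester unit. On the right of each stand two molecules, a para-disubstituted benzene and carbon dioxide. Starting from the methyl-bearing carbon C7, the ring runs through C2, C8, C3, C11 and C5; the bridge runs from C8 through the carbonyl carbon C6 and O10 to C5. Two bonds break, C8-C6 and C5-O10. The right-hand side has no new connection between atoms. C6, O10 and the carbonyl oxygen make up the carbon dioxide, and O10-C6 rises to a double bond. The ring bonds C8-C2, C8-C3, C7-C5 and C5-C11 gain double-bond character, and C2-C7 and C3-C11, drawn double on the left, become bonds of the benzene ring. The one group that is changed, cyclopropyl in one member and trifluoromethyl in the other, is bonded to C3. On the left, C3 is next to C8, one end of a breaking bond; on the right, the group stands para to the methyl group on C7.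

Reactants and products keep the structures optimised at B3LYP-D3(BJ)/def2-SVP, where their harmonic frequencies are computed as well; reaction energies are ranked with their signs, the more negative being the lower, and not ranked at 1.0 kcal/mol or less apart; for both members the reaction energy is taken between the separate, relaxed molecules of the two sides, right-hand side less left-hand side; neither the level nor the medium changes: each number is a reaction energy at B3LYP-D3(BJ)/def2-SVP in the gas phase; the conditions behind a free energy are an ideal gas at 1 atm for each molecule, and 298.15 K; both reactions split one molecule into two; the entropy gained with the new free motion enters only the free energy, with a minus sign.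

The reaction energies in electronic energy are -43.5 kcal/mol (the cyclopropyl member) and -47.0 kcal/mol (the trifluoromethyl member); the trifluoromethyl member's reaction energy is the lower of the two, by 3.5 kcal/mol.

Taken in free energy, the reaction energy is -58.5 kcal/mol in the cyclopropyl member's case and -62.2 kcal/mol in the trifluoromethyl member's; the two differ by 3.7 kcal/mol, with the trifluoromethyl member the lower.

On paper, the trifluoromethyl member's reaction forwards and the cyclopropyl member's backwards add up to an exchange, whose energy is the trifluoromethyl member's reaction energy less the cyclopropyl member's.

The cyclopropyl member's reaction energy shifts by -15.0 kcal/mol between electronic energy and free energy; the trifluoromethyl member's shifts by -15.2 kcal/mol: the difference goes from -3.5 kcal/mol to -3.7 kcal/mol, a change of 0.2 kcal/mol.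

In this class, where 326 pairs of 245 reactions are counted, a pair's difference changes by a median of 0.4 kcal/mol, against 13.4 kcal/mol for a reaction energy alone, both as sizes; in eight pairs out of ten the change is 0.8 kcal/mol or less; a lower member can be named in electronic energy in 247 pairs: in free energy the same member is lower in 213, the other in none, and the call is too close in 34; this pair was itself counted.

In the case of one more pair from this class, no correction is applied: the difference in electronic energy is taken over in free energy, and eight times out of ten that misses by 0.8 kcal/mol or less; in 213 of the 247 ranked pairs the lower member stays the same; one reaction energy alone shifts by 13.4 kcal/mol in the median, at least double the 0.4 kcal/mol of a difference; agreement between the two settings is counted; the accuracy of the harmonic treatment is a separate matter.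

Carried over unchanged, this pair's difference would be off by 0.2 kcal/mol, within the 0.8 kcal/mol allowed; and the trifluoromethyl member keeps the lower reaction energy from electronic energy to free energy.

How often such an estimate holds was counted on some computed cases of the class; for further cases it may hold less often.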